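The isopropyl member: `CCC/[C:9](C)=[S+:4]/[O-:8].CC(C)[C:2]#[CH:1]>>CCC[C@@:9]1(C)[S:4][O:8][CH:1]=[C:2]1C(C)C`. The 3-furyl member: `CCC/[C:9](C)=[S+:4]/[O-:8].c1cc([C:2]#[CH:1])co1>>CCC[C@:9]1(C)[S:4][O:8][CH:1]=[C:2]1c1ccoc1`.

The pair shown is made of two reactions of a single class: from left to right as drawn, a 1,3-dipolar cycloaddition of a sulfine (a thiocarbonyl oxide) to an alkyne each time.

Both members start from the same sulfine, in which C9 carries a methyl and a propyl group and is double-bonded to S4; S4 bears a formal positive charge and holds O8, which bears a formal negative charge. Its partner on the left-hand side is a terminal alkyne, with C1 as the hydrogen-bearing end of the triple bond and C2 as the substituted end. The right-hand side of each reaction is a single neutral molecule with a five-membered ring running C9, S4, O8, C1, C2. Two bonds form in both reactions: C9-C2 and O8-C1. C9-S4 drops to a single bond, and C2-C1 is a triple bond on the left-hand side and a double bond on the right-hand side. Both formal charges are gone on the right-hand side, where C9 is a stereocentre. The one group that is changed is the substituent on C2: the isopropyl member has a three-carbon group joined through the carbon that bears its two methyl groups, and the 3-furyl member has a furan ring joined through a carbon one atom removed from the ring oxygen. On both sides this group sits directly on C2, an atom whose bonds change: on the left-hand side at the alkyne carbon, on the right-hand side at the ring carbon bonded to C9 and double-bonded to C1.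

Neither kind of energy has structures of its own: structures and harmonic frequencies are those of B3LYP-D3(BJ)/def2-SVP; right-hand side less left-hand side, taken between the separate, relaxed molecules of the two sides: that is either member's reaction energy; the reaction energies compared come from the single level B3LYP-D3(BJ)/def2-SVP, for the gas phase; two reaction energies within 1.0 kcal/mol of each other are too close to call; otherwise the more negative one is named as the lower; the conditions behind a free energy are an ideal gas at 1 atm for each molecule, and 298.15 K; where two molecules become one, the free motion of two is traded for vibration in one, and the entropy so lost puts the reaction energy in free energy above the electronic one. In electronic energy, -56.7 kcal/mol is computed as the reaction energy of the isopropyl member, -58.2 kcal/mol as that of the 3-furyl member; the 3-furyl member's reaction energy is the lower of the two, by 1.5 kcal/mol. Taken in free energy, the reaction energy is -38.7 kcal/mol in the isopropyl member's case and -40.5 kcal/mol in the 3-furyl member's, so that the 3-furyl member lies 1.8 kcal/mol lower. Subtracting the isopropyl member's reaction energy from the 3-furyl member's gives the energy of a formal exchange: the 3-furyl member's reaction forwards, the isopropyl member's backwards. From electronic energy to free energy, +18.0 kcal/mol is the shift of the isopropyl member's reaction energy and +17.7 kcal/mol that of the 3-furyl member's; that takes the difference from -1.5 kcal/mol to -1.8 kcal/mol: a change of 0.3 kcal/mol. For 566 pairs from 461 reactions of the class, signs aside, the median is 17.2 kcal/mol for a reaction energy's shift and 0.6 kcal/mol for a difference's change, and 1.0 kcal/mol bounds the change in eight pairs out of ten; ranking is possible in electronic energy for 435 pairs: in free energy the ranking comes out the same in 403, opposite in none, too close to call in 32; this pair is part of that count. If a further pair from the class is to be judged, estimate the difference in free energy by the one in electronic energy; eight times out of ten the two lie within 1.0 kcal/mol; of the 435 ranked pairs the ranking survives in 403; one reaction energy alone shifts by 17.2 kcal/mol in the median, at least double the 0.6 kcal/mol of a difference; what is measured is the change of the kind of energy, not the error of the harmonic treatment. For this pair the rule is off by 0.3 kcal/mol, a miss within the 1.0 kcal/mol that covers eight pairs in ten; and the 3-furyl member keeps the lower reaction energy from electronic energy to free energy.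

How often such an estimate holds was counted on some computed cases of the class; for further cases it may hold less often.

A basis as small as def2-SVP describes oxidised sulfur poorly. B3LYP-D3(BJ)/def2-SVP puts the electronic reaction energies too low: on the same geometries ωB97M-V/def2-TZVP gives -45.3 kcal/mol for the isopropyl member and -46.8 kcal/mol for the 3-furyl member.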